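What has to be made and broken here, bond by bond? You read it from the labels in this reaction: `COC(=O)C[NH2+:4][BH3-:6].C1CC1[CH:7]=[O:5]>>COC(=O)C[NH:4][BH2:6].C1CC1[CH2:7][OH:5]`. The step drawn here, read from left to right, is a transfer of two hydrogens from an amine borane to a carbonyl group. The bond H4-O5 forms and the bond H6-C7 forms, while the bond H4-N4 breaks and the bond B6-H6 breaks. Which molecule brings the hydrogens? Look at the amine borane on the left. Its N4 bears H4, one further hydrogen, B6 and a methylene carbon attached to a methyl ester group. Its B6 bears H6 and two further hydrogens. As drawn, N4 has a formal plus charge and B6 a formal minus charge. What takes the hydrogens up? The second molecule is an aldehyde, a three-membered carbon ring carrying a formyl group. Its C7 bears one hydrogen and a double bond to O5. H6 passes from B6 to C7, and H4 passes from N4 to O5. What do you have on the right? C7-O5 drops to a single bond, and you have the alcohol cyclopropylmethanol. Beside it stands the boron product, with one hydrogen on N4, two on B6, and neither atom charged as drawn. Barriers are heights above the separated molecules; every structure stays as optimised in the gas phase; a solvent model changes the energy alone; every barrier here is an electronic energy at B3LYP-D3(BJ)/def2-SVP. In the gas phase this step's barrier is 3.1 kcal/mol; in a conductor-like polarizable continuum model of toluene it is 7.5 kcal/mol: the change of medium shifts the barrier by +4.4 kcal/mol. With 62 steps of this class counted, the same change of medium shifts the barrier by +5.3 kcal/mol in the median, and by +4.6 kcal/mol to +5.9 kcal/mol in eight of ten; this step belongs to those counted and lies below that span. With a further step of the class in view, the class's rule gives that step's barrier in the conductor-like model of toluene as the one in the gas phase plus 5.3 kcal/mol; the margin that goes with the estimate is 0.7 kcal/mol, the span's greatest distance from the median; the margin tells how well the one medium's barrier can stand in for the other's, nothing on the continuum model's accuracy. With this step's own numbers the rule reads 3.1 kcal/mol plus 5.3 kcal/mol, or 8.4 kcal/mol; computed in the conductor-like model of toluene, the barrier is 7.5 kcal/mol; the gap, 0.9 kcal/mol, lies outside the margin; without the 5.3 kcal/mol of the rule the gap is 4.4 kcal/mol.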